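Notes to self, reading the drawing: in `COC(=O)[C:9](/[CH:5]=[CH:7]\[CH:3]=[CH2:6])=[O:1]>>COC(=O)[C:9]1=[CH:5][CH:7]=[CH:3][CH2:6][O:1]1` a methyl ester group sits right on C9, and C9 also carries the ketone oxygen O1. As drawn, from left to right, this step is a 6 pi electrocyclic ring closure.

The reactant is an open chain with three double bonds in a row: C9-O1, then C7-C5, then C6-C3, joined by the single bonds C5-C9 and C3-C7. The middle one, C7-C5, is drawn cis, which puts C9 and C3 on the same side of it. Going along the chain from the ester end: C9 bears the ester group and no hydrogen; C5, C7 and C3 each bear one hydrogen and no other substituent; C6 is a methylene end with two hydrogens. The two chain ends that have to meet are O1 and C6, and neither carries a substituent: O1 is bonded to C9 alone, and C6 has C3 as its one heavy neighbour. The ester group is attached to C9 on both sides of the arrow, and its own bonds are drawn unchanged.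

One new bond appears: C6-O1 forms and closes the chain. The rest of the bonding shifts along the row. C9-O1 drops to a single bond, C7-C5 drops to a single bond and C6-C3 drops to a single bond, while C5-C9 rises to a double bond and C3-C7 rises to a double bond. The product is a six-membered ring holding one oxygen; O1 now bears C9 and C6, and C9 keeps the ester group.

Gas phase, electronic energies, barriers from the reactant at its lowest located minimum; the geometries come from B3LYP-D3(BJ)/def2-SVP. +1.1 kcal/mol: by so much this step's barrier moves from B3LYP-D3(BJ)/def2-SVP, 19.8 kcal/mol, to ωB97M-V/def2-TZVP, 20.9 kcal/mol. For that change the class's median is +1.8 kcal/mol over 171 steps computed alike; eight of ten lie between +1.0 kcal/mol and +3.1 kcal/mol; this step lies inside that span. In eight of ten or more of these steps the class's median, added to the barrier at B3LYP-D3(BJ)/def2-SVP, gave the barrier at ωB97M-V/def2-TZVP to within 1.3 kcal/mol: on a next step of the class computed alike allow for that much. Held against this step: the sum, 21.6 kcal/mol, lies 0.7 kcal/mol from the barrier at ωB97M-V/def2-TZVP, 20.9 kcal/mol: inside the allowance.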